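Which bonds change in `N#C[C@H:2]1[C:7](=O)[CH:8]=[C:6]1c1ccoc1>>N#C/[CH:2]=[C:6](/c1ccoc1)[CH:8]=[C:7]=O`, and how high is the barrier of this step? The reactant `N#C[C@H:2]1[C:7](=O)[CH:8]=[C:6]1c1ccoc1` is a cyclobutenone, a four-membered ring. C2 carries the cyano group and one hydrogen, and it is a stereocentre as drawn. Its ring neighbour C7 is the carbonyl carbon. C6 carries a furan ring, attached through a ring carbon, and its double bond runs to C8, which bears one hydrogen. As drawn, from left to right, this step is an electrocyclic ring opening of a cyclobutenone to a vinylketene. The bond that breaks is C7-C2, the ring bond between the carbonyl carbon and the carbon with the cyano group, and the ring opens there. C7-C8 rises to a double bond, C8-C6 drops to a single bond, and C6-C2 rises to a double bond. What is new in the product `N#C/[CH:2]=[C:6](\[CH:8]=[C:7]=O)c1ccoc1` is an open chain: C7 is now a ketene carbon, doubly bound to both oxygen and C8, and C2 bears its cyano group on a double bond to the furan-bearing C6. On geometries from B3LYP-D3(BJ)/def2-SVP throughout: electronic energies in the gas phase, with barriers from the minimum at the reactant end of the path. This step's barrier is 21.3 kcal/mol at B3LYP-D3(BJ)/def2-SVP and 19.5 kcal/mol at B3LYP-D3(BJ)/def2-TZVP: it moves by -1.8 kcal/mol. Computed alike, 127 steps of its class show a median move of -1.4 kcal/mol; the middle eight tenths reach from -1.9 kcal/mol to -1.1 kcal/mol: this step lies inside that span. For a next step of this class computed alike, add the class's median to its barrier at B3LYP-D3(BJ)/def2-SVP and allow 0.5 kcal/mol either way for the barrier at B3LYP-D3(BJ)/def2-TZVP: among the steps counted the allowance covered eight of ten or more. If nothing is added, this step's barrier at B3LYP-D3(BJ)/def2-SVP is 1.8 kcal/mol off the one at B3LYP-D3(BJ)/def2-TZVP; the median puts the sum at 19.9 kcal/mol, a distance of 0.4 kcal/mol: within the allowance. The 127 steps counted include this step.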